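What changes when these two ketenes join, and how large is the correction to the barrier?

Let us begin with the groups on the drawn structures: `CCC=[C:6]=[O:7].O=[C:3]=[CH:4]Br>>CC/C=[C:6]1\[O:7][C:3](=O)[C@H:4]1Br`. As drawn, from left to right, this step is a [2+2] cycloaddition of two ketenes to a 4-alkylidene beta-lactone (the diketene type).

Each molecule is an open chain of carbon, carbon and oxygen joined by two double bonds, and each has its substituent on the outer carbon of that chain. The molecule on the left is ethylketene. Its central carbon, C6, holds a double bond to O7 and a double bond to a carbon that bears one hydrogen and an ethyl group. The molecule on the right is bromoketene. Its central carbon, C3, holds a double bond to an unlabelled oxygen and a double bond to C4, and C4 bears one bromine and one hydrogen. So the bromine sits directly on a reacting atom, and the ethyl group sits one carbon away from C6.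

Two bonds form, and each links one ketene to the other. C4-C6 is a new bond, joining the bromine-bearing carbon to the central carbon of ethylketene. C3-O7 is a new bond, joining the central carbon of bromoketene to the oxygen of ethylketene. In the same step, C3-C4 drops to a single bond and C6-O7 drops to a single bond, and each of these two pairs of atoms stays bonded.

What is new in the product is a four-membered ring, with C6 and O7 from ethylketene and C3 and C4 from bromoketene. C6 now bears an exocyclic double bond to the ethyl-bearing carbon, C3 is the lactone carbonyl carbon, and C4 is a ring carbon with its bromine and hydrogen, drawn with a defined configuration.

In this class two molecules meet at the saddle point; level, geometries and harmonic frequencies: B3LYP-D3(BJ)/def2-SVP, gas phase; both barriers count from the separated molecules. Added here is the change in zero-point energy, the energy that a molecule's vibrations keep even at absolute zero. The barrier goes from 16.5 kcal/mol in electronic energy to 17.4 kcal/mol with zero-point energy: by +0.9 kcal/mol. 272 reactions of the class are counted: their median correction is +1.3 kcal/mol, and four of five run from +0.8 kcal/mol to +1.9 kcal/mol. Adding 1.3 kcal/mol to the electronic barrier of each of these reactions gave the one with zero-point energy to within 0.6 kcal/mol in at least four cases in five: the margin to keep. For this reaction the sum is 17.8 kcal/mol, the computed barrier 17.4 kcal/mol: a gap of 0.4 kcal/mol, inside the margin.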